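The isobutyl member: `CC(C)C/[CH:6]=[CH:3]/[CH2:2][SiH:9](C)C>>CC(C)C[C@H:6]([CH:3]=[CH2:2])[SiH:9](C)C`. The 3-chlorophenyl member: `C[SiH:9](C)[CH2:2]/[CH:3]=[CH:6]/c1cccc(Cl)c1>>C[SiH:9](C)[C@@H:6](c1cccc(Cl)c1)[CH:3]=[CH2:2]`.

Each of the two reactions drawn here, read from left to right, is a 1,3-silyl shift of an allylsilane.

Same in both reactions: a silicon atom, Si9, carrying two methyl groups and one hydrogen, sits on the methylene end C2 of a three-carbon allyl chain. C2 is joined to C3, and C3 is joined to C6 by the double bond. Both reactions also make the same bond changes. The Si9-C6 bond forms and the Si9-C2 bond breaks. The C3-C6 bond drops to a single bond, and the C2-C3 bond rises to a double bond.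

The one group that is changed sits directly on C6, the atom that gains the bond to silicon. In the isobutyl member it is an isobutyl group, attached through its methylene carbon. In the 3-chlorophenyl member it is a phenyl ring attached through a ring carbon, with the chlorine meta to that carbon and so further off from the reacting atoms.

Each product has a terminal vinyl group, C3 double-bonded to C2. C6 now carries four different groups: that vinyl group, the silyl group, one hydrogen and the varied group. It is drawn as a stereocentre.

The level and the medium stay the same throughout: B3LYP-D3(BJ)/def2-SVP, in the gas phase; gaps of 1.0 kcal/mol or less are left uncalled; for either member a barrier is the height above the reactant at its lowest located minimum; both kinds of energy are asked on one set of geometries, optimised at B3LYP-D3(BJ)/def2-SVP, with the harmonic frequencies from there; for the free energies every molecule counts as an ideal gas at 1 atm and 298.15 K.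

In electronic energy the barrier is 51.3 kcal/mol for the isobutyl member and 47.6 kcal/mol for the 3-chlorophenyl member, a gap of 3.7 kcal/mol with the 3-chlorophenyl member as the lower.

In free energy, the isobutyl member has a barrier of 51.3 kcal/mol and the 3-chlorophenyl member one of 48.2 kcal/mol: the two lie 3.1 kcal/mol apart, and the 3-chlorophenyl member has the lower barrier.

With the change of the kind of energy the isobutyl member's barrier moves by 0.0 kcal/mol and the 3-chlorophenyl member's by +0.6 kcal/mol; taken as the 3-chlorophenyl member's barrier less the isobutyl member's, the gap is -3.7 kcal/mol in electronic energy and -3.1 kcal/mol in free energy, a move of 0.6 kcal/mol.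

For the 245 pairs counted in this class, which 186 reactions make up, by size, the median move is 0.4 kcal/mol for a barrier and 0.3 kcal/mol for a gap, and eight gaps of ten move by 0.6 kcal/mol or less; where the gap is called in electronic energy, in 158 pairs, the order holds in free energy in 145, turns in none and is too close to call in 13; the count holds this pair too.

If a further pair of this class is in question, the gap in free energy is estimated as the gap in electronic energy, plus or minus 0.6 kcal/mol in eight cases of ten; the barriers themselves move somewhat further: 0.4 kcal/mol in the median against 0.3 kcal/mol, less than twice as far; these numbers are on the change of the kind of energy alone, not on how true the harmonic treatment is.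

This pair's gap moves by 0.6 kcal/mol, within the 0.6 kcal/mol that eight of ten keep; and the order stands: the lower barrier is the 3-chlorophenyl member's in electronic energy and in free energy.

How often such an estimate holds was counted on some computed cases of the class; for further cases it may hold less often.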